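For `Cl[C:1]#[N+:2][N-:6]c1ccccc1.Fc1ccccc1[C:7]#[CH:3]>>Fc1ccccc1-[c:7]1[c:1](Cl)[n:2][n:6](-c2ccccc2)[cH:3]1`, the bonds to be made are C1-C7 and N6-C3. No bond is drawn as broken. C1 carries a chlorine atom and is triply bonded to N2, which bears a formal positive charge. N2 is singly bonded to N6, which bears a formal negative charge and a phenyl group. In the other reactant, C3 is the terminal alkyne carbon and keeps its hydrogen atom, while C7 carries a phenyl ring with fluorine on the carbon next to the point of attachment. The drawn product holds a ring of five atoms, in the sequence C7, C1, N2, N6, C3, closed back to C7. The new bond at C3 goes to N6, and the new bond at C7 goes to C1, which places the fluorinated ring next to the chlorine-bearing carbon in the product. Chlorine stays on C1, the phenyl group on N6, the fluorinated ring on C7. C1-N2 and C7-C3 are triple as drawn in the reactants, and both lie inside that ring, as does N2-N6. The drawn product carries no formal charges.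

The step drawn here, read from left to right, is a 1,3-dipolar cycloaddition of a nitrile imine to an alkyne.

Two conventions apply to everything along the path. Barriers are counted from the complex of the two partners; unless something else is named they are given in electronic energy, in the gas phase, at B3LYP-D3(BJ)/def2-SVP. The charges are IAO charges and the bond orders are of Wiberg's kind, in the IAO basis.

The atoms to watch are C1 and C7, and N6 and C3, each pair split between the two reactants. 3% into the stretch of the path in which the bonds change, the electronic energy at B3LYP-D3(BJ)/def2-SVP in the gas phase stands at 9.2 kcal/mol above the complex of the two partners; C1-C7 is 2.63 Å long (bond order 0.07), N6-C3 is 2.60 Å long (0.07). Where does the transition state lie? The transition state comes at 22% of the stretch of the path in which the bonds change. How high does it stand? The calculation finds a barrier in electronic energy above the complex of the two partners at B3LYP-D3(BJ)/def2-SVP in the gas phase that comes to 11.0 kcal/mol, and right beside it comes a barrier in electronic energy above the complex of the two partners at ωB97M-V/def2-TZVP//B3LYP-D3(BJ)/def2-SVP in the gas phase that comes to 12.5 kcal/mol. How far have the forming bonds C1-C7 and N6-C3 come in bond order there? The two forming bonds have made 15% of their change in bond order at the transition state, on average: by that measure (under 40% early, over 60% late) it is early; where it lies on the way, in per cent of the stretch, is another measure. The path runs in one stage.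

The same four atoms, C1, C7, N6 and C3, are the ones to read at the next point. 98% into the stretch of the path in which the bonds change, the electronic energy at B3LYP-D3(BJ)/def2-SVP in the gas phase stands at 75.8 kcal/mol below the complex of the two partners; C1-C7 is 1.48 Å long (bond order 1.18), N6-C3 is 1.45 Å long (1.16). The point at 98% of that stretch is not the path's end: its energy stands 26.8 kcal/mol above the minimum at the product end of the path. The step has a reaction energy in electronic energy between the minima at the two ends of the path at B3LYP-D3(BJ)/def2-SVP in the gas phase that comes to -102.6 kcal/mol.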